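Notes to self, for later. The forecaster had the drawn structures, the bond that changes, the level, the medium and the question. It had no number of the calculation, neither an energy nor a distance. It was asked for a barrier, a distance for the forming bond and the look of the transition state. Here is what it looked at: `CO[C:2](=O)[CH-:3]S(C)(=O)=O.C[C:8](=[CH2:4])[N+:1](=O)[O-]>>CO[C:2](=O)[C@@H:3](S(C)(=O)=O)[CH2:4][C:8](C)=[N+:1]([O-])[O-]`

As drawn, from left to right, this step is a conjugate addition to a nitroalkene. Partner A is `CO[C:2](=O)[CH-:3]S(C)(=O)=O`, which bears C2 and C3, and partner B is `[CH2:4]=[C:8](C)[N+:1](=O)[O-]`, which bears N1, C4 and C8.

Reading the drawing first. C3 carries the negative formal charge and sits between the ester carbon C2 and the sulfur of the methylsulfonyl group, with one hydrogen on it. C4 is the methylene end of the double bond in partner B. C8 is the inner end of that double bond, and it bears a methyl group and the nitro group through N1. One new bond forms, C3-C4, and nothing breaks. C4-C8 drops to a single bond, C8-N1 rises to a double bond and the N=O bond of the nitro group drops to a single bond. The negative charge of the drawing has moved from C3 to the group around N1.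

From these structures the forecaster reasoned that the ester and methylsulfonyl groups on C3 would make partner A a heavily stabilised nucleophile of reduced reactivity. It reasoned that partner B should be a strongly activated alkene. The methyl group on C8 should somewhat reduce that electrophilicity by donation. Weighing these, the forecaster guessed one figure for the barrier in electronic energy above the separated molecules. It reasoned that one delocalised anion would be traded for another, and that a new single bond would be paid for with the carbon-carbon pi bond. The forecaster expected a moderate driving force from that trade. It concluded that the transition state should be central, neither early nor late. The forecaster expected C3-C4 to stay well over its final length at that point, and it guessed one distance for it.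

Now the calculation. What follows is electronic energy at M06-2X/def2-TZVP on geometries from B3LYP-D3(BJ)/ma-def2-SVP (with p functions on hydrogen) in a conductor-like polarizable continuum model of dimethyl sulfoxide wherever nothing else is named, with each barrier counted from the separated molecules; the geometries were optimised in that medium too.

Which pair of frontier orbitals is the close one when the two partners meet? Partner A brings the HOMO of partner A at -5.7 eV at B3LYP-D3(BJ)/ma-def2-SVP (with p functions on hydrogen). Partner B brings the LUMO of partner B at -3.1 eV at B3LYP-D3(BJ)/ma-def2-SVP (with p functions on hydrogen). The gap from the HOMO of partner B to the LUMO of partner A at B3LYP-D3(BJ)/ma-def2-SVP (with p functions on hydrogen), 8.4 eV, is larger than the gap from the HOMO of partner A to the LUMO of partner B at B3LYP-D3(BJ)/ma-def2-SVP (with p functions on hydrogen), 2.6 eV.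

How high is the pass on the way to the product? Note for rereading: two figures follow, so keep their starting points apart. The saddle point carries a barrier of 5.4 kcal/mol in electronic energy above the complex of the two partners at M06-2X/def2-TZVP//B3LYP-D3(BJ)/ma-def2-SVP (with p functions on hydrogen) in a conductor-like polarizable continuum model of dimethyl sulfoxide. The second figure for the same saddle point is a barrier of 1.6 kcal/mol in electronic energy above the separated molecules at M06-2X/def2-TZVP//B3LYP-D3(BJ)/ma-def2-SVP (with p functions on hydrogen) in a conductor-like polarizable continuum model of dimethyl sulfoxide. The blind forecast of 12.0 kcal/mol for the barrier in electronic energy above the separated molecules at M06-2X/def2-TZVP//B3LYP-D3(BJ)/ma-def2-SVP (with p functions on hydrogen) in a conductor-like polarizable continuum model of dimethyl sulfoxide came out 10.4 kcal/mol too high.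

What does each partner pay to reach the shape it has at the saddle point, and what comes back? The electronic distortion energy of partner B at B3LYP-D3(BJ)/ma-def2-SVP (with p functions on hydrogen) in a conductor-like polarizable continuum model of dimethyl sulfoxide, 3.6 kcal/mol, is larger than that of partner A, 1.9 kcal/mol. Beside these stands an electronic interaction energy of -10.5 kcal/mol between the two distorted partners at the transition state at B3LYP-D3(BJ)/ma-def2-SVP (with p functions on hydrogen) in a conductor-like polarizable continuum model of dimethyl sulfoxide. And for the step from end to end, the calculation has a reaction energy of -24.8 kcal/mol in electronic energy between the separate, relaxed molecules of the two sides at M06-2X/def2-TZVP//B3LYP-D3(BJ)/ma-def2-SVP (with p functions on hydrogen) in a conductor-like polarizable continuum model of dimethyl sulfoxide.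

Next, the geometry of the saddle point, and how long the forming bond is there. The optimised structure has a single imaginary frequency of 185i cm-1 and a C3-C4 distance of 2.42 Å at the transition state. The forecast of 2.20 Å for C3-C4 came out 0.22 Å too short. Then comes a C3-C4 distance of 1.55 Å at the product end of the path.

Where has the charge gone by then, and how far have the bonds come? The bond orders are of Wiberg's kind, in the IAO basis and the charges are IAO charges, at B3LYP-D3(BJ)/ma-def2-SVP (with p functions on hydrogen). Partner A has given up 0.28 e of charge at the transition state, and partner B has taken up 0.28 e of charge at the transition state. At the attacking carbon we meet C3 with a charge of -0.69 e at the reactant end of the path, then C3 with a charge of -0.60 e at the transition state. The other end of the new bond has C4 with a charge of -0.22 e at the reactant end of the path, then C4 with a charge of -0.20 e at the transition state.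

Now the bonds themselves. The new bond stands at a C3-C4 bond order of 0.24. On partner B the calculation has a C4-C8 bond order of 1.57 and a C8-N1 bond order of 1.08. On partner A it has a C2-C3 bond order of 1.21. C3-C4 stands at 23% of its change in bond order. That brings up the look of the saddle point as a whole: the blind forecast that the transition state would be central does not hold: this is an early transition state.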